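`[CH:5]#[N+:9][NH-:6].CC(C)N(C)[C:1]#[N:2]`

Two bonds have to be made here, C5-N2 and N6-C1, and no bond is drawn as breaking outright: `[CH:5]#[N+:9][NH-:6].CC(C)N(C)[C:1]#[N:2]>>CC(C)N(C)[c:1]1[nH:6][n:9][cH:5][n:2]1`. On the left stands `[CH:5]#[N+:9][NH-:6]`: C5 carries one hydrogen and a triple bond to N9, N9 bears the positive formal charge, and N6, with its own hydrogen, bears the negative one. So C5, N9 and N6 make a chain of three atoms, and its two ends are the atoms that take up the new bonds. Its partner is `CC(C)N(C)[C:1]#[N:2]`, where N2-C1 is the cyano group, drawn as a triple bond, and C1 is attached to an amine nitrogen that holds a methyl and an isopropyl group. On the right, in `CC(C)N(C)[c:1]1[nH:6][n:9][cH:5][n:2]1`, C1, N6, N9, C5 and N2 stand in a five-membered ring. N6 keeps its hydrogen, C5 keeps its hydrogen, and the amine nitrogen hangs on C1 as it did. C5 is now joined to N2 and N6 to C1, so the ring closes through exactly those two new bonds.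

The step drawn here, read from left to right, is a 1,3-dipolar cycloaddition of a nitrile imine to a nitrile.

A word on bookkeeping first: barriers are counted from the complex of the two partners; unless something else is named they are given in electronic energy, in the gas phase, at B3LYP-D3(BJ)/def2-SVP. Likewise, the bond orders are of Wiberg's kind, in the IAO basis and the charges are IAO charges.

The pairs of atoms to watch are C5 with N2 and N6 with C1. 3% into the stretch of the path in which the bonds change, the electronic energy at B3LYP-D3(BJ)/def2-SVP in the gas phase stands at 10.4 kcal/mol above the complex of the two partners; C5-N2 is 2.27 Å long (bond order 0.12), N6-C1 is 2.80 Å long (0.04).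

Where on this stretch does the transition state lie? The transition state lies at 21% of the stretch of the path in which the bonds change. How high is the barrier there? For that climb the calculation finds a barrier of 13.9 kcal/mol in electronic energy above the complex of the two partners at B3LYP-D3(BJ)/def2-SVP in the gas phase. Right beside it stands a barrier of 15.3 kcal/mol in electronic energy above the complex of the two partners at ωB97M-V/def2-TZVP//B3LYP-D3(BJ)/def2-SVP in the gas phase.

How far have the two forming bonds come at the transition state? The two forming bonds have made 18% of their change in bond order at the transition state, on average: by that measure (under 40% early, over 60% late) it is early; where it lies on the way, in per cent of the stretch, is another measure.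

Do C5-N2 and N6-C1 change together, or one after the other? Along the path N6-C1 lags behind C5-N2. C5-N2 is half changed at 33% of the stretch of the path in which the bonds change; N6-C1 is half changed at 68% of that stretch. The path has a single stage.

Now the same pairs, C5 with N2 and N6 with C1, at a point beyond the transition state. 51% into the stretch of the path in which the bonds change, the electronic energy at B3LYP-D3(BJ)/def2-SVP in the gas phase stands at 5.3 kcal/mol below the complex of the two partners; C5-N2 is 1.43 Å long (bond order 1.04), N6-C1 is 2.34 Å long (0.36). The point at 51% of that stretch is not the path's end: its energy stands 70.5 kcal/mol above the minimum at the product end of the path. For the whole step, the calculation gives a reaction energy in electronic energy between the minima at the two ends of the path at B3LYP-D3(BJ)/def2-SVP in the gas phase that comes to -75.8 kcal/mol.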